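Faced with `[H]/N=[CH:9]\[C:3](C)=[N:1]\C>>C[NH:1][C:3](C)=[C:9]=N`, the forecaster thought of a hydrogen shift inside one molecule. I read the drawing before anything else. H9 sits on C9. C9 also carries a double bond to a nitrogen with its own hydrogen. C9 is joined to C3 by a single bond. C3 carries a methyl group and a double bond to N1. N1 carries a methyl group. On the other side of the arrow, the former H9 sits on N1. So C9-H9 breaks and N1-H9 forms. C3-N1 drops to a single bond. C3-C9 rises to a double bond. The reacting atoms C9, C3, N1 and H9 form a ring of four atoms at the transition state.

Now the forecast, one thought at a time. The forecaster reasoned that a four-centre shift like this one would be electronically awkward. The forecaster argued that the angle at the bridging hydrogen would be badly compressed. It reasoned that the orbital phases would be unfavourable. It expected the lone pair on N1 to help a little with the departing hydrogen. It expected the carbon end to stay a poor donor of that hydrogen. It assumed that nothing outside the four atoms could relay the hydrogen. The forecaster expected the product to lie above the reactant because cumulated double bonds should be less stable than conjugated ones. It judged that the amine-like nitrogen would only partly compensate. The forecaster reasoned that an uphill step would push the transition state toward the product side. It expected the stretch in C9-H9 to exceed what N1-H9 would still have left to shorten. It guessed a number for the barrier. It guessed a distance for C9-H9 and a distance for N1-H9. It concluded that the transition state would be late.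

I leave the forecast there and turn to the calculation. I fix the ground before any energy: barriers are counted from the minimum at the reactant end of the path; unless something else is named they are given in electronic energy, in the gas phase, at ωB97M-V/def2-TZVP//B3LYP-D3(BJ)/def2-SVP. The stationary point I need exists in the calculation, with a single imaginary frequency of 1182i cm-1. The path runs in two stages through a single transition state, with no minimum between them.

How high is the climb? The calculation arrives at a barrier of 64.5 kcal/mol in electronic energy above the minimum at the reactant end of the path at ωB97M-V/def2-TZVP//B3LYP-D3(BJ)/def2-SVP in the gas phase. On the height, the blind forecast of 63.0 kcal/mol for the barrier in electronic energy above the minimum at the reactant end of the path at ωB97M-V/def2-TZVP//B3LYP-D3(BJ)/def2-SVP in the gas phase lies 1.5 kcal/mol under the calculated value and counts as a hit. The two ends of the path come next. Between them stands a reaction energy in electronic energy between the minima at the two ends of the path at ωB97M-V/def2-TZVP//B3LYP-D3(BJ)/def2-SVP in the gas phase that comes to 15.3 kcal/mol.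

Now I measure the two contacts of the hydrogen. The bond that breaks opens with a C9-H9 distance of 1.10 Å at the reactant end of the path. Next comes a C9-H9 distance of 1.68 Å at the transition state. The forecast of 1.40 Å for C9-H9 is 0.28 Å shorter than the calculated value. The bond that forms closes the path with an N1-H9 distance of 1.02 Å at the product end of the path. On the way there, I find an N1-H9 distance of 1.20 Å at the transition state. For this distance, the forecast of 1.30 Å for N1-H9 is 0.10 Å longer than the calculated value and counts as a hit.

I go on to the electrons, and their numbers need a definition. The charges are IAO charges and the bond orders are of Wiberg's kind, in the IAO basis, at B3LYP-D3(BJ)/def2-SVP. The two bonds at the hydrogen show a bond order of 0.53 for N1-H9 at the transition state and a bond order of 0.33 for C9-H9. The two bonds of the heavy-atom chain show a bond order of 0.99 for C3-C9 and a bond order of 1.71 for C3-N1.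

The charges come next, each atom with its own starting value. The migrating atom passes from H9 with a charge of 0.14 e at the reactant end of the path to H9 with a charge of 0.22 e at the transition state. The carbon it leaves passes from C9 with a charge of 0.03 e at the reactant end of the path to C9 with a charge of -0.21 e at the transition state. The nitrogen it approaches passes from N1 with a charge of -0.25 e at the reactant end of the path to N1 with a charge of -0.18 e at the transition state.

I look at the motion itself. Of the stretching of the two forming and breaking bonds in the imaginary mode, C9-H9 makes up 60%. Along the path C9-H9 and N1-H9 change together.

How far have the bonds come? N1-H9 has covered 58% of the way to its product bond order at the transition state. C9-H9 has covered 64% of the way to its product bond order. The two forming and breaking bonds have made 61% of their change in bond order on average. The blind forecast that the transition state would be late holds: the transition state is late.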